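Look at what sits on the reacting atoms in `C1CC1[N+:7](=[CH2:4])[O-:1].C[C:6](C)=[CH:5]C(F)F>>C[C:6]1(C)[O:1][N:7](C2CC2)[CH2:4][C@@H:5]1C(F)F`. On the left, C4 is a bare methylene end, N7 carries the cyclopropyl ring and the formal positive charge, and O1 carries the formal negative charge. On the alkene, C6 bears two methyl groups, while C5 bears one hydrogen and the difluoromethyl group. Which bonds change? C4-C5 and O1-C6 form, C4-N7 drops to a single bond, and C5-C6 drops to a single bond. The product holds a ring of five atoms. As drawn, from left to right, this step is a 1,3-dipolar cycloaddition of a nitrone to an alkene.

What should you think before any calculation? The forecaster reasoned that both forming bonds would involve substituted carbons. It thought the two methyl groups on C6 would push against O1 and the difluoromethyl group would sit near C4. It reasoned that the difluoromethyl group would help a little by withdrawing electrons, but it judged that the cost of the substituents would outweigh this help. It expected a barrier somewhat above that of a parent nitrone with an unsubstituted alkene. The forecaster reasoned that trading two pi bonds for two sigma bonds and a new ring should be strongly downhill. It expected the methyl groups on C6 and the difluoromethyl group on C5 to temper that gain.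

So how high is the barrier? You need a convention first. The setting, unless another is named: electronic energy, ωB97M-V/def2-TZVP//B3LYP-D3(BJ)/def2-SVP, the gas phase, with a barrier measured from the separated molecules. The calculation finds a barrier of 13.1 kcal/mol above the separated molecules, in electronic energy at ωB97M-V/def2-TZVP//B3LYP-D3(BJ)/def2-SVP in the gas phase. The blind forecast of 17.0 kcal/mol for the barrier in electronic energy above the separated molecules at ωB97M-V/def2-TZVP//B3LYP-D3(BJ)/def2-SVP in the gas phase lies 3.9 kcal/mol over the calculated value.

Where do you start counting? The two partners can form a complex, and from that minimum you get a barrier of 17.3 kcal/mol above the complex of the two partners, in electronic energy at ωB97M-V/def2-TZVP//B3LYP-D3(BJ)/def2-SVP in the gas phase. How far apart do the two zeros lie? Counted from the complex of the two partners the barrier in electronic energy at B3LYP-D3(BJ)/def2-SVP in the gas phase is 7.3 kcal/mol higher than counted from the separated molecules. Keep basis-set superposition in mind: with a double-zeta basis, partners that sit close use each other's basis functions, so the complex and the saddle point both come out a few kcal/mol too low relative to the separated molecules.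

What happens if you keep the geometries and change the method? Keeping the structures of the saddle point and of the minima on both sides as B3LYP-D3(BJ)/def2-SVP gave them, the barrier in electronic energy above the separated molecules in the gas phase is 8.0 kcal/mol at B3LYP-D3(BJ)/def2-SVP, 17.8 kcal/mol at B3LYP/6-31G(d), 13.5 kcal/mol at B3LYP-D3(BJ)/def2-TZVP, 9.7 kcal/mol at M06-2X/6-31G(d) and 13.1 kcal/mol at ωB97M-V/def2-TZVP. Now take the shifts one at a time. With B3LYP-D3(BJ)/def2-SVP as the reference, B3LYP/6-31G(d)//B3LYP-D3(BJ)/def2-SVP gives a barrier, counted from the separated molecules, that is 9.8 kcal/mol higher, in electronic energy in the gas phase. Next, with B3LYP-D3(BJ)/def2-SVP as the reference, B3LYP-D3(BJ)/def2-TZVP//B3LYP-D3(BJ)/def2-SVP gives a barrier, counted from the separated molecules, that is 5.5 kcal/mol higher, in electronic energy in the gas phase. Then, with B3LYP-D3(BJ)/def2-SVP as the reference, M06-2X/6-31G(d)//B3LYP-D3(BJ)/def2-SVP gives a barrier, counted from the separated molecules, that is 1.7 kcal/mol higher, in electronic energy in the gas phase.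

Where does the step lead? The path spans a reaction energy of -29.1 kcal/mol between the minima at the two ends of the path, in electronic energy at ωB97M-V/def2-TZVP//B3LYP-D3(BJ)/def2-SVP in the gas phase. The same path also shows a reaction energy of -22.5 kcal/mol between the minima at the two ends of the path, in electronic energy at B3LYP-D3(BJ)/def2-SVP in the gas phase. The isolated species give a reaction energy of -38.8 kcal/mol between the separate, relaxed molecules of the two sides, in electronic energy at ωB97M-V/def2-TZVP//B3LYP-D3(BJ)/def2-SVP in the gas phase. The blind forecast of -27.0 kcal/mol for the reaction energy in electronic energy between the separate, relaxed molecules of the two sides at ωB97M-V/def2-TZVP//B3LYP-D3(BJ)/def2-SVP in the gas phase lies 11.8 kcal/mol over the calculated value.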